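Which bonds change in each of the two reactions below, and what does the calculation give for each?

`C[C:10](O)=[O:8]` and `C[C:4](N)=[CH2:6]` are the starting molecules of the first reaction, `[H]/N=[CH:9]/C` and `C[C:12](C)=[NH:5]` those of the second reaction.

The first reaction begins with acetic acid and an enamine. In the acid, C10 is the carboxyl carbon; it carries a methyl group and a hydroxyl group, and O8 is its doubly bonded oxygen. In the enamine, the alkene carbon C4 carries a methyl group and an amino group, and it is doubly bonded to C6, a methylene end. Counted off the drawing, the acid has four bonds to hydrogen, three on the methyl carbon and one on the hydroxyl oxygen; the enamine has seven, three on the methyl carbon, two on C6 and two on the nitrogen.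

The second reaction begins with two imines. The one on the left is ethanimine: C9 carries a methyl group and the hydrogen H9, and it is doubly bonded to a nitrogen that bears a hydrogen of its own. The one on the right is the imine of acetone: C12 carries two methyl groups and is doubly bonded to N5, which bears one hydrogen. Ethanimine has five bonds to hydrogen, three on the methyl carbon, one at C9 and one on the nitrogen; the imine of acetone has seven, six on its two methyl carbons and one on N5.

Now the changes in the acid and the enamine. C10-C4 forms, joining the carboxyl carbon to the carbon that bears the amino group. O8-C6 forms, joining the carbonyl oxygen to the methylene end. C4-C6 drops to a single bond, and C10-O8 drops to a single bond. Nothing breaks outright: every bond on the left survives in the product, and the methyl, hydroxyl and amino groups stay where they were. The hydroxyl hydrogen and the amino hydrogens take no part in the bond changes as drawn. The product is `C[C:10]1(O)[O:8][CH2:6][C:4]1(C)N`, an oxetane: a four-membered ring of O8, C6, C4 and C10. C10 now carries the methyl group, the hydroxyl group and two ring bonds; C4 carries the methyl group, the amino group and two ring bonds; C6 keeps its two hydrogens. What is there at the end that was not there at the start is a ring, and the two double bonds of the left-hand side are gone.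

Now the two imines. N5-C9 forms, joining the nitrogen of the imine of acetone to the imine carbon of ethanimine. C12-H9 forms, and C9-H9 breaks: H9 passes from C9 to C12. C12-N5 drops to a single bond. The carbon-nitrogen double bond at C9 stays in place, with its nitrogen and that nitrogen's hydrogen, and N5 keeps its hydrogen too. The product is `[H]/N=[C:9](/C)[NH:5][CH:12](C)C`, an open chain and an amidine: C9 carries the methyl group, the doubly bonded nitrogen and N5, while N5 joins C9 to C12. C12 now bears two methyl groups, the former H9 and N5: an isopropyl group on nitrogen. New at the end are a carbon-nitrogen single bond between the two former molecules and a carbon that carries a hydrogen where it carried none.

Side by side, the drawings have this in common: in each, two bonds form between two molecules, and in both reactions the reacting atoms form a ring of four atoms at the transition state. They part in several ways. The first reaction ends in a ring, the second reaction in an open chain. The first reaction contains oxygen and nitrogen, the second reaction nitrogen alone beside carbon and hydrogen. Two double bonds stand on the left of each drawing; the first reaction has none left on the right, the second reaction has one. The first reaction breaks no bond outright; the second reaction breaks one. Looking at the hydrogens in the two drawings, in the second reaction a hydrogen is among the atoms whose bonds form or break, in the first reaction none is; both start from two molecules and end as one.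

All barriers here stand at ωB97M-V/def2-TZVP on geometries from B3LYP-D3(BJ)/def2-SVP in the gas phase; each barrier is counted from the separated molecules. Temperature 298.15 K; zero-point and thermal terms from a frequency calculation at B3LYP-D3(BJ)/def2-SVP. Take the acid and the enamine first, then the two imines.

The barrier of the first reaction, kind by kind, in kcal/mol: 70.0 (electronic energy), 70.6 (with zero-point energy), 69.8 (enthalpy), 83.8 (free energy, harmonic, 1 atm), 81.8 (free energy, low modes after Grimme, 1 M). From electronic energy to free energy, the second reaction's barrier in kcal/mol reads 72.8 (electronic energy), 71.2 (zero-point energy added), 70.5 (enthalpy), 83.7 (free energy, harmonic, 1 atm), 81.8 (free energy, low modes after Grimme, 1 M).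

Both drawings put two molecules on the left and one on the right. Moving the standard state from 1 atm to 1 M lowers both free-energy barriers by 1.9 kcal/mol at 298.15 K (RT ln 24.46): in each reaction two molecules become one saddle point. What is left of the last step once the standard state is set aside, about 0.0 in the first reaction and about 0.0 kcal/mol in the second, is the low modes' treatment after Grimme.

The second reaction's barrier is the higher by 2.8 kcal/mol in electronic energy; in free energy (low modes after Grimme, 1 M) no more than 1.0 kcal/mol lies between the two. Zero-point energy changes the first reaction's barrier less the second's by +2.2, the step to enthalpy by -0.1, the step to free energy by +0.8 and the last step by -0.1 kcal/mol: +2.8 kcal/mol in all, from -2.8 kcal/mol in electronic energy to 0.0 kcal/mol in free energy (low modes after Grimme, 1 M); a plus raises the first reaction's barrier against the second's. Of the four steps zero-point energy moves the gap most; that step leads in 57 of every 100 pairs of this kind computed alike in which one step leads at all. Adding zero-point energy moves the second reaction's barrier by -1.6 and the first reaction's by +0.6 kcal/mol: the second reaction's step is the lower by 2.2 kcal/mol.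

C9-H9, the bond that breaks in the second reaction, joins H9 to the imine carbon of ethanimine, the carbon that also bears the methyl group. Above 2,500 cm-1 the first reaction has eleven modes in the two separate molecules and eleven at the saddle point, the second twelve and eleven; in both the first count equals the number of bonds to hydrogen atoms; C9-H9, the one bond to hydrogen that breaks in the second reaction, stands beside one such mode that is missing at its saddle point; the first reaction has no bond to hydrogen that breaks and keeps every such mode. For the bonds to hydrogen in the two drawings and for everything else, of the two zero-point steps the modes above 2,500 cm-1 give -0.5 in the first reaction and -3.8 kcal/mol in the second, 3.3 kcal/mol apart, the lower in the second reaction; all other modes together give +1.1 in the first and +2.2 kcal/mol in the second. With the acid and the enamine on one side and the two imines on the other, in this pair, as in 67 of 100 of its kind, the lower zero-point step is that of the reaction with a hydrogen among the atoms whose bonds form or break. The modes above 2,500 cm-1 are the stretches of the bonds to hydrogen; in the second reaction the one such bond that breaks has no stretch of that kind at the saddle point: it has become the motion over the barrier, which carries no zero-point energy: so the second reaction's barrier with zero-point energy falls; all other modes together take back 1.1 kcal/mol of the 3.3 kcal/mol that the modes above 2,500 cm-1 put between the two barriers.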